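Which bonds change in the step `C/[CH:4]=[S+:6]/[O-:3].FC(F)(F)[C:1]1=[CH:7]CCCC1>>C[C@@H:4]1[S:6][O:3][C@:1]2(C(F)(F)F)CCCC[C@H:7]12`, and what barrier belongs to it?

Two bonds have to be made, C4-C7 and O3-C1, and none has to be broken outright; C4-S6 drops to a single bond and C7-C1 drops to a single bond. As drawn, from left to right, this step is a 1,3-dipolar cycloaddition of a sulfine (a thiocarbonyl oxide) to an alkene. The ring that holds the reacting double bond sits under the dipole's middle atom, and the group on that ring's reacting carbon points away from that atom; this sulfine has two forms, and this step starts from the one with the larger group on carbon across from the oxygen; its barrier and reaction energy count from that form alone.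

The sulfine brings three atoms to the new ring: C4, which bears a methyl group and a hydrogen and is double-bonded to S6; S6, with a formal positive charge; and O3, with a formal negative charge. The alkene is a cyclohexene whose C1 bears the trifluoromethyl group and whose C7 bears a hydrogen. The product holds a five-membered ring of C4, S6, O3, C1 and C7, fused to the six-membered carbocycle along C7-C1. Its S6 is a neutral sulfur between C4 and O3, with no formal charge on O3 either. C1 bears O3 beside the trifluoromethyl group. The product has three stereocentres, at C4, C1 and C7.

Every barrier here is an electronic energy at B3LYP-D3(BJ)/def2-SVP; every structure stays as optimised in the gas phase; a solvent model changes the energy alone; the zero of every barrier is the separated molecules. For this step the calculation gives a barrier of 9.1 kcal/mol in the gas phase and of 10.4 kcal/mol in a conductor-like polarizable continuum model of toluene, and the shift is +1.3 kcal/mol. In the class as counted, 492 steps, the barrier shifts by a median of +1.3 kcal/mol, in eight of ten steps by +0.7 kcal/mol to +1.9 kcal/mol; this step, itself not counted, lies within that span. Turning to a further step of this class, the barrier in the conductor-like model of toluene is estimated as the one in the gas phase plus 1.3 kcal/mol, in most cases within 0.6 kcal/mol, the farthest that the span runs from its median; the margin is as wide as the shift scatters in the class and says nothing of a model's accuracy. Put to this step, the rule gives 9.1 kcal/mol plus 1.3 kcal/mol, or 10.4 kcal/mol: to the tenth the barrier computed in the conductor-like model of toluene; had nothing been added, 1.3 kcal/mol would lie between the two.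

How often such an estimate holds was counted on some computed cases of the class; for further cases it may hold less often.

A basis as small as def2-SVP describes oxidised sulfur poorly. This step's gas-phase barrier is better taken from ωB97M-V/def2-TZVP, which on the same geometries gives 21.1 kcal/mol.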